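Two bonds have to be made in `[CH:3]#[N+:1][NH-:6].O=S(=O)(c1ccc(Cl)cc1)[C:8]#[N:9]>>O=S(=O)(c1ccc(Cl)cc1)[c:8]1[nH:6][n:1][cH:3][n:9]1`, C3-N9 and N6-C8, and no bond has to be broken outright: every pair of atoms bonded in the reactants stays bonded in the product.

The step drawn here, read from left to right, is a 1,3-dipolar cycloaddition of a nitrile imine to a nitrile.

What are the two molecules? The first, `[CH:3]#[N+:1][NH-:6]`, is the nitrile imine in its simplest form, a chain of three heavy atoms running C3, N1, N6. C3 carries one hydrogen and is joined to N1 by a triple bond as drawn. N1 bears the formal positive charge. N6 carries one hydrogen and the formal negative charge. The second, `[N:9]#[C:8]S(=O)(=O)c1ccc(Cl)cc1`, is the nitrile. Its C8 is joined to N9 by a triple bond and to the sulfur of a sulfonyl group. That sulfur also bears two oxygens and a benzene ring, and the ring has a chlorine para to the sulfur.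

Which end meets which? The C3 end of the chain bonds to N9, and the N6 end bonds to C8. The three atoms of the chain and the two atoms of the nitrile thereby close a ring. In the product, `O=S(=O)(c1ccc(Cl)cc1)[c:8]1[n:9][cH:3][n:1][nH:6]1`, this is a five-membered triazole ring that runs C8, N6, N1, C3, N9 and back to C8.

What becomes of the bonds already present between the reacting atoms? C3-N1 and N9-C8 are drawn as triple bonds in the reactants, and in the product each is a bond of the new ring. N1-N6 is drawn as a single bond in the reactant and is also a bond of that ring.

What sits on the reacting atoms? C3 and N6 each keep their one hydrogen from start to end. N1 and N9 carry no substituent in the product. C8 is the one reacting atom with a group other than hydrogen: the sulfonyl group with its chlorinated benzene ring stays on it, and in the product it stands on the ring carbon between N6 and N9.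

What do the reacting atoms form at the saddle point? There they form a ring of five atoms: C3, N1, N6, C8 and N9.

A bond's progress is the share made of its change in Wiberg bond order from end to end of the path; the energies, electronic, in the gas phase, at B3LYP-D3(BJ)/def2-SVP, count from the complex of the two partners.

This step's barrier is 7.3 kcal/mol and its reaction energy -83.3 kcal/mol.

The saddle point in numbers: C3-N9 2.41 Å (bond order 0.20) and N6-C8 2.08 Å (bond order 0.30).

At the saddle point the two forming bonds have come 19% of their way on the mean; its class, 47 steps computed alike, has a median of 17%, with eight of ten from 15% to 18%: this step lies at the upper edge of that span, within a point of its end.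

Of these steps the half with a reaction energy of -78.0 kcal/mol or under has its saddle points at a median of 17%, the other half at 17%: within a point of each other: in this class the two halves do not part; this step is of the more downhill half.

Three classes, computed alike and ordered by their median reaction energies, each with that median and, behind it, the median of how far the bonds have come at its saddle points: this step's own class, 47 steps: -78.0 kcal/mol, 17%; 32 steps of the kind a 1,3-dipolar cycloaddition of a nitrone to a thiocarbonyl group: -15.2 kcal/mol, 34%; 201 steps of the kind a loss of carbon dioxide from a 1,3,4-oxathiazol-2-one to a nitrile sulfide: +8.4 kcal/mol, 62%.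

Within 2 points of the median of this step's class: there lie eight of ten or more of its steps, and so much a next step of the class has to allow for.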